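What has to be known before a barrier for this step means anything? Begin with the drawing: `COC(=O)Oc1ccc(/[N:8]=[CH:2]/[C:3](C)=[N+:7]=[N-:4])cc1>>COC(=O)Oc1ccc(-[n:8]2[cH:2][c:3](C)[n:7][n:4]2)cc1`. N8 carries the benzene ring, and that ring bears a methyl carbonate group para to N8. C2 carries one hydrogen and lies between N8 and C3. C3 carries the methyl group and the diazo nitrogens, N7 and then the terminal N4. As drawn, from left to right, this step is a ring closure of an alpha-diazoimine to a 1,2,3-triazole. The product holds a five-membered ring. N8-N4 is the one new bond, and it closes that ring. The aryl group stays on N8, the methyl group stays on C3, and the hydrogen stays on C2.

Where do the structures behind any energy come from? The saddle point and the minima on both sides were optimised at B3LYP-D3(BJ)/def2-SVP, and every other level named here is a single point on those geometries. Three questions are open. What does a change of level do to the barrier? How high is the barrier at each level? And what is the reaction energy at each? Barriers are counted from the minimum at the reactant end of the path; unless something else is named they are given in electronic energy, in the gas phase, at B3LYP-D3(BJ)/def2-SVP.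

Start with what a change of level does. In electronic energy in the gas phase, the change from B3LYP-D3(BJ)/def2-SVP to M06-2X/6-311+G(d,p)//B3LYP-D3(BJ)/def2-SVP raises the barrier, counted from the minimum at the reactant end of the path, by 3.8 kcal/mol. And at the remaining level? In electronic energy in the gas phase, the change from B3LYP-D3(BJ)/def2-SVP to ωB97X-D/6-311+G(d,p)//B3LYP-D3(BJ)/def2-SVP raises the barrier, counted from the minimum at the reactant end of the path, by 2.2 kcal/mol.

A shift is only a difference, and a careful reader also asks for the heights themselves. How high does the saddle point stand at each of the three levels? Keeping the structures of the saddle point and of the minima on both sides as B3LYP-D3(BJ)/def2-SVP gave them, the barrier in electronic energy above the minimum at the reactant end of the path in the gas phase is 6.7 kcal/mol at B3LYP-D3(BJ)/def2-SVP, 10.5 kcal/mol at M06-2X/6-311+G(d,p) and 8.8 kcal/mol at ωB97X-D/6-311+G(d,p).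

What remains is the energy of the whole step, from the open chain to the closed ring. Where does the product end of the path lie at each level? The calculation gives a reaction energy of -21.0 kcal/mol in electronic energy between the minima at the two ends of the path at B3LYP-D3(BJ)/def2-SVP in the gas phase. Beside it stands a reaction energy of -23.7 kcal/mol in electronic energy between the minima at the two ends of the path at M06-2X/6-311+G(d,p)//B3LYP-D3(BJ)/def2-SVP in the gas phase. The third entry is a reaction energy of -25.0 kcal/mol in electronic energy between the minima at the two ends of the path at ωB97X-D/6-311+G(d,p)//B3LYP-D3(BJ)/def2-SVP in the gas phase.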